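`N[C@H:7]([C:3](=O)O)[CH:2]=[C:9]=O`

The forecaster thought at once of a shift of the carboxyl carbon C3 over three carbon atoms. It pictured C3 held between its old and its new partner in a ring of four reacting atoms.

What do the structures themselves show? The reactant is `N[C@H:7]([C:3](=O)O)[CH:2]=[C:9]=O` and the product is `N/[CH:7]=[CH:2]/[C:9](=O)[C:3](=O)O`. In the reactant C7 bears the amino group, the carboxyl carbon C3 and the carbon C2, and C2 is joined to the ketene carbon C9. Between the two pictures C7-C3 breaks and C3-C9 forms. In the product C7-C2 is drawn double, and C2-C9 is drawn single.

What would help such a step? The forecaster reasoned that the lone pair of the amino nitrogen would feed C7 while the old bond stretched. It thought that the ketene oxygen would take up charge as C3 came near C9. To the forecaster this was a push from one side and a pull from the other.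

What would stand against it? The forecaster held that the carboxyl carbon should be a poor migrating group, because it has no lone pair to offer. It judged the ring of four to be an unfavourable arrangement. It also expected the product to be the more stable side. Weighing these, the forecaster guessed a barrier that the push and the pull would keep in check.

How should the saddle point look? The forecaster expected two partial bonds of roughly equal weight, with the breaking bond guessed somewhat shorter than the forming one. It concluded that the transition state would be central.

Now the geometry. The calculation places C3 between its two partners, with 2.11 Å for C3-C9 and 2.19 Å for C7-C3 at the transition state.

How far has each bond changed? A word on the terms comes beforehand: charges are IAO charges and bond orders are Wiberg bond orders in the IAO basis, at B3LYP-D3(BJ)/def2-SVP on the data set's geometries. The calculation gives a C3-C9 bond order of 0.32 at the transition state and a C7-C3 bond order of 0.30. On the share of each: C3-C9 has made 36% of its change in bond order, and C7-C3 has made 67% of its change in bond order. For the pair, the two forming and breaking bonds have made 52% of their change in bond order on average. The two bonds of the carbon chain show a C7-C2 bond order of 1.12 and a C2-C9 bond order of 1.51.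

How high is the saddle point? The convention of the energies is this: unless something else is named, an energy here is an electronic energy at B3LYP-D3/TZVP in the gas phase, and a barrier is counted from the reactant as the data set optimised it on its own. The energies are the RGD1 data set's own, at B3LYP-D3/TZVP; the set assigned the saddle point to this reaction with a trained classifier and reports no path followed from it at a DFT level; bond orders and charges are ours, at B3LYP-D3(BJ)/def2-SVP on the data set's geometries. The calculation gives a barrier of 46.6 kcal/mol in electronic energy at B3LYP-D3/TZVP in the gas phase (above the reactant as the data set optimised it on its own). For the two sides it gives a reaction energy of -18.2 kcal/mol in electronic energy at B3LYP-D3/TZVP in the gas phase (between the molecules of the two sides, each as the data set optimised it on its own). The way back has a 64.9 kcal/mol reverse barrier in electronic energy at B3LYP-D3/TZVP in the gas phase (above the product as the data set optimised it on its own).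

What became of the guesses? On the height: the blind forecast of 32.0 kcal/mol for the barrier in electronic energy at B3LYP-D3/TZVP in the gas phase (above the reactant as the data set optimised it on its own) came out 14.6 kcal/mol too low. On the forming bond: the blind forecast of 2.05 Å for C3-C9 at the transition state came out 0.06 Å too short, which counts as a hit. On the breaking bond: the forecast of 1.95 Å for C7-C3 came out 0.24 Å too short. On the look of the saddle point: the blind forecast that the transition state would be central holds: this is a central transition state.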